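Which bonds change in `C=[C:5]=[CH2:2].N=[C:3]=[O:8]>>[H]/N=[C:3]1\[O:8][C:5](=C)[CH2:2]1`, and what barrier do two kinds of calculation give for this step?

C2-C3 and C5-O8 have to be made, and C2-C5 and C3-O8 each drop to a single bond. A carbon-carbon bond forms, a carbon-oxygen bond forms, a carbon-carbon double bond becomes a single bond and a carbon-oxygen double bond becomes a single bond: this pattern the step shares with the other members of its class, steps that start from two molecules, all from a public data set, all recomputed alike. The class takes in which changing bonds share an atom and leaves out all else in a structure; in size the members go up to 10 non-hydrogen atoms.

One partner, `C=[C:5]=[CH2:2]`, is allene, a chain of three carbons joined by two double bonds: C5 is the central carbon and bears no hydrogen, C2 is a methylene end, and the other methylene end carries no label. The other partner, `N=[C:3]=[O:8]`, is isocyanic acid: C3 bears no hydrogen and holds one double bond to the nitrogen, which carries the single hydrogen of the molecule, and one to O8, a terminal oxygen. What is new in the product is a four-membered ring through C2, C3, O8 and C5. C2 is now a ring methylene group between C5 and C3. C3 now bears a double bond to the nitrogen outside the ring. O8 is now a ring oxygen linking C3 and C5. C5 now bears a double bond to the unlabelled methylene carbon outside the ring.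

Electronic energies in the gas phase, barriers from the separated molecules; both levels on geometries from B3LYP-D3(BJ)/def2-SVP. This step's barrier reads 54.6 kcal/mol at M06-2X/def2-TZVP and 52.4 kcal/mol at ωB97M-V/def2-TZVP, a move by -2.2 kcal/mol. For that change the class's median is -1.5 kcal/mol over 193 steps computed alike; eight of ten lie between -2.3 kcal/mol and -0.9 kcal/mol; this step lies inside that span. What carries over to a next step computed alike is the barrier at M06-2X/def2-TZVP plus the class's median, with an allowance of 0.8 kcal/mol, as an estimate of the barrier at ωB97M-V/def2-TZVP: in the class itself that held for eight of ten or more of the steps. With nothing added this step's barriers at M06-2X/def2-TZVP and at ωB97M-V/def2-TZVP lie 2.2 kcal/mol apart; with the median added the sum reads 53.1 kcal/mol and misses by 0.7 kcal/mol: within the allowance. The 193 steps counted include this step.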